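The bonds to break in `COC(=O)[C:4]1=[C:6](Br)[C@@H:1]2CC[C@H:7]1[C:2]2=[O:5]>>COC(=O)[C:4]1=[CH:7]CC[CH:1]=[C:6]1Br.[C-:2]#[O+:5]` are C1-C2 and C7-C2.

The step drawn here, read from left to right, is a cheletropic loss of carbon monoxide from a cyclic ketone to a diene.

What is the molecule on the left? `COC(=O)[C:4]1=[C:6](Br)[C@@H:1]2CC[C@H:7]1[C:2]2=[O:5]` is a bicyclic ketone with C1 and C7 as its bridgehead carbons. Three bridges link them: C2 alone, double-bonded to O5 as the carbonyl group; two methylene groups; and C6 and C4, joined by a double bond.

What stands on the right? There are two molecules. `COC(=O)[C:4]1=[CH:7]CC[CH:1]=[C:6]1Br` is a six-membered ring of C1, C6, C4, C7 and the two methylene groups. `[C-:2]#[O+:5]` is carbon monoxide, made up of C2 and O5.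

Which bonds change on the way to these two molecules? In the ring, C1-C6 and C4-C7 each rise to a double bond, and C6-C4 drops to a single bond. In the small molecule, C2-O5 rises to a triple bond, with a formal negative charge on C2 and a formal positive charge on O5.

What sits at the reacting atoms? C1 and C7, the ends of the diene, each bear one hydrogen. The inner carbons carry the substituents: a bromine on C6 and the methyl ester group on C4.

The energies are electronic, in the gas phase; one set of geometries, optimised at B3LYP-D3(BJ)/def2-SVP, serves both levels; each reaction energy is taken between the separate, relaxed molecules of the two sides.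

This step's reaction energy reads 7.3 kcal/mol at M06-2X/def2-TZVP and 9.3 kcal/mol at ωB97M-V/def2-TZVP: a shift of +2.0 kcal/mol.

Over 454 counted steps of this class, the same change of level shifts the reaction energy by +1.8 kcal/mol in the median, by +1.0 kcal/mol to +2.6 kcal/mol in eight of ten; among those counted, this step lies inside that span.

Given a further step of the class, add 1.8 kcal/mol to the value at M06-2X/def2-TZVP, and the result estimates that step's reaction energy at ωB97M-V/def2-TZVP, usually to within 0.8 kcal/mol, that span's farthest reach from its median; the margin tells how well the one level can stand in for the other in this class, not how accurate either is.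

Applied to this step, the rule turns 7.3 kcal/mol into 9.1 kcal/mol (plus 1.8 kcal/mol); the calculation at ωB97M-V/def2-TZVP has 9.3 kcal/mol, 0.2 kcal/mol away, inside the margin.

How often such an estimate holds was counted on some computed cases of the class; for further cases it may hold less often.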